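How high is the barrier when nitrous oxide meets this ring, and what margin do I keep on a further reaction of the same class?

Take it from the groups that sit on and next to the reacting atoms, as drawn: `[N-:9]=[N+:3]=[O:4].COC(=O)[C:7]1=[CH:5]C(=O)C=CC1=O>>COC(=O)[C@@:7]12C(=O)C=CC(=O)[C@@H:5]1[O:4][N:3]=[N:9]2`. As drawn, from left to right, this step is a 1,3-dipolar cycloaddition of nitrous oxide to an alkene.

The second reactant is a six-membered ring of carbon atoms that holds two ketone groups and two carbon-carbon double bonds. One of those double bonds is C5-C7, the alkene of this step. C7 carries the methyl ester group and bears no hydrogen, and its other neighbour in the ring is a ketone carbon. C5 carries one hydrogen, and its other neighbour in the ring is the second ketone carbon. Each alkene carbon therefore has a ketone carbon beside it, and C7 has the ester carbon as a further neighbour. The second double bond of the ring joins two carbons with one hydrogen each. It lies between the two ketone carbons, and none of its atoms is labelled.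

Nitrous oxide is a chain of three atoms. N9 stands at one end with a formal negative charge, N3 stands in the middle with a formal positive charge, and O4 stands at the other end.

Now the bonds. Two bonds form: O4-C5 joins the oxygen end to the carbon with the hydrogen, and N9-C7 joins the nitrogen end to the carbon with the ester group. C5-C7 drops to a single bond, and O4-N3 drops to a single bond.

The product holds a new five-membered ring of C7, C5, O4, N3 and N9, fused to the carbon ring along C5-C7 and drawn without formal charges. C7 now bears N9, and C5 now bears O4 beside its hydrogen; both carbons are drawn as stereocentres.

B3LYP-D3(BJ)/def2-SVP for energies, geometries and harmonic frequencies alike, ideal gases at 298.15 K and 1 atm each; in this class two molecules meet at the saddle point, and barriers count from the separated molecules. A Gibbs free energy of activation adds to the electronic barrier the changes in zero-point energy, thermal enthalpy and, times minus the temperature, entropy. 26.1 kcal/mol in electronic energy, 38.0 kcal/mol in free energy: a correction of +11.9 kcal/mol. The entropy term alone comes to +12.2 kcal/mol: at the saddle point two molecules move as one unit, and free motion has turned into vibration. 76 reactions counted for the class: a median correction of +12.0 kcal/mol, four in five between +11.7 kcal/mol and +12.3 kcal/mol; here it lies inside that range. A margin of 0.3 kcal/mol around the electronic barrier plus 12.0 kcal/mol took in at least four in five of these reactions: keep it for a further reaction. This reaction's own sum, 38.1 kcal/mol, misses the computed 38.0 kcal/mol by 0.1 kcal/mol: inside the margin.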